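From `C[c:2]1[n:10][cH:6][cH:7][n:4][n:11]1.CC/[CH:3]=[CH:1]/C>>CC[C@H:3]1[C@:2]2(C)[N:10]=[CH:6][C@@H:7]([N:4]=[N:11]2)[C@@H:1]1C`, the bonds to make are C2-C3 and C7-C1. The step drawn here, read from left to right, is a Diels-Alder reaction of an azine with an alkene.

The azine is `C[c:2]1[n:10][cH:6][cH:7][n:4][n:11]1`, a triazine: a six-membered ring of three carbons and three nitrogens, running C2, N10, C6, C7, N4, N11 and back to C2. N4 and N11 are the neighbouring pair of nitrogens, and N10 stands alone between C2 and C6. C2 carries a methyl group and is flanked by N10 and N11. C6 and C7 each carry a hydrogen. The alkene is `CC/[CH:3]=[CH:1]/C`, a pentene with its double bond drawn trans between C3 and C1. C3 carries an ethyl group and a hydrogen, C1 a methyl group and a hydrogen.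

The reacting atoms of the azine are C2 and C7, which stand across the ring from each other. The ethyl-bearing C3 is joined to the methyl-bearing C2 in the new C2-C3 bond, and the methyl-bearing C1 is joined to C7 in the new C7-C1 bond. C3-C1 drops to a single bond. In the ring, C2-N11, C2-N10, N4-C7 and C6-C7 each drop to a single bond. N11-N4 rises to a double bond, and N10-C6 rises to a double bond as well.

The product, `CC[C@@H:3]1[C@@H:1](C)[C@H:7]2[CH:6]=[N:10][C@:2]1(C)[N:11]=[N:4]2`, is a bridged bicycle with C2 and C7 as bridgeheads, linked by three two-atom bridges: N11 and N4, N10 and C6, C3 and C1. C2, C3, C1 and C7 are all drawn as stereocentres.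

Both barriers count from the separated molecules, at B3LYP-D3(BJ)/def2-SVP in the gas phase, with geometries and harmonic frequencies of that level; in this class two molecules meet at the saddle point. Added here is the change in zero-point energy, the energy that a molecule's vibrations keep even at absolute zero. In electronic energy 17.8 kcal/mol, with zero-point energy 19.7 kcal/mol: this reaction's correction comes to +1.9 kcal/mol. 223 reactions of the class are counted: their median correction is +1.8 kcal/mol, and four of five run from +1.5 kcal/mol to +2.1 kcal/mol. What to try on a further reaction of the class: add 1.8 kcal/mol, allow a margin of 0.3 kcal/mol; at least four cases in five stayed inside that. For this reaction the sum is 19.6 kcal/mol, the computed barrier 19.7 kcal/mol: a gap of 0.1 kcal/mol, inside the margin.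

How often such an estimate holds was counted on some computed cases of the class; for further cases it may hold less often.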